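`C/[CH:5]=[N:4]\O.[H]/N=[CH:9]\[OH:3]`

Notes to self on this step, so I can walk through it again without the structures open. C5 carries a methyl group and one hydrogen, and a double bond ties it to N4. N4 also carries a hydroxyl group. C9 carries one hydrogen and the hydroxyl oxygen O3, and a double bond ties it to a nitrogen bearing one hydrogen.

As drawn, the step is `C/[CH:5]=[N:4]\O.[H]/N=[CH:9]\[OH:3]>>[H]/N=[CH:9]\[N:4](O)[CH:5](C)[OH:3]`.

Across the arrow, N4-C9 forms, C5-O3 forms, C9-O3 breaks, and C5-N4 drops to a single bond. So O3 moves from C9 to C5, and N4 ends up joined to both C5 and C9. The hydroxyl group on N4 and the methyl group on C5 stay where they are. The transition state closes a ring of four atoms: N4, C9, O3 and C5.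

From the structures alone, one would expect a path with a clear sequence. The forecaster reasoned that N4 would attack C9 first, since N4-C9 alone could form with nothing broken beforehand. It reasoned that O3 would then swing over to C5 once that bond was largely built. The forecaster expected a central transition state with N4-C9 clearly ahead of C5-O3. It concluded that the path would run in two stages. The forecaster judged the barrier from the four-atom ring, the weakly nucleophilic N4 and the poor leaving ability of a hydroxyl group.

Conventions for these notes: energies are given in electronic energy at B3LYP-D3(BJ)/def2-SVP in the gas phase, unless something else is named, and a barrier is counted from the complex of the two partners; bond orders are Wiberg bond orders in the IAO basis.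

Where does the transition state lie? The transition state lies at 48% of the stretch of the path in which the bonds change. The blind forecast that the transition state would be central holds: judged by how far the bond changes have come, the transition state is central.

How high is it? The climb comes out as a barrier of 73.6 kcal/mol in electronic energy above the complex of the two partners at B3LYP-D3(BJ)/def2-SVP in the gas phase. Beside it stands a barrier of 72.5 kcal/mol in electronic energy above the complex of the two partners at ωB97M-V/def2-TZVP//B3LYP-D3(BJ)/def2-SVP in the gas phase. The blind forecast of 40.0 kcal/mol for the barrier in electronic energy above the complex of the two partners at B3LYP-D3(BJ)/def2-SVP in the gas phase came out 33.6 kcal/mol too low.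

Now to N4-C9, C5-O3 and C9-O3 in the ring. 49% into the stretch of the path in which the bonds change, the electronic energy at B3LYP-D3(BJ)/def2-SVP in the gas phase stands at 73.5 kcal/mol above the complex of the two partners; N4-C9 is 1.85 Å long (bond order 0.49), C5-O3 is 1.84 Å long (0.45), C9-O3 is 1.76 Å long (0.51).

Do these bonds change together or one after the other? The blind forecast that the path would run in two stages does not hold: along the path the bonds change in one stage. Bond by bond, C9-O3 reaches half of its change at 46% of the stretch of the path in which the bonds change, C5-O3 reaches half of its change at 51% of that stretch, and N4-C9 reaches half of its change at 53% of that stretch. As for the two new bonds, the blind forecast that N4-C9 would change before C5-O3 along the path stays open: the calculation does not settle it. C5-O3 and N4-C9 are about equally far along at the transition state. That falls short of the clear lead that the forecaster expected N4-C9 to have there.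

Then look at C9-O3 once more, alongside N4-C9 and C5-O3. 98% into the stretch of the path in which the bonds change, the electronic energy at B3LYP-D3(BJ)/def2-SVP in the gas phase stands at 21.8 kcal/mol above the complex of the two partners; N4-C9 is 1.47 Å long (bond order 0.99), C5-O3 is 1.42 Å long (0.95), C9-O3 is 2.29 Å long (0.03). At 98% of that stretch the path is not yet at its end: the energy there lies 16.6 kcal/mol above the minimum at the product end of the path. The calculation gives a 5.2 kcal/mol reaction energy in electronic energy between the minima at the two ends of the path at B3LYP-D3(BJ)/def2-SVP in the gas phase.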